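From `N#C[C:1]1=[CH:5][CH:4]=[CH:3]CC1.CN(C)C(=O)[C:8]#[CH:2]>>CN(C)C(=O)[C:8]1=[CH:2][C@:1]2(C#N)CC[C@H:3]1[CH:4]=[CH:5]2`, C1-C2 and C3-C8 are the bonds to be made, and no bond breaks outright: C1-C5 and C4-C3 drop to single bonds, C2-C8 drops to a double bond, and C5-C4 rises to a double bond. As drawn, from left to right, this step is a Diels-Alder reaction with an alkyne as the dienophile. Turning an acyl group about its bond to the alkyne carbon can give more than one saddle point, and only one of them is given here, so its barrier is not shown to be the lowest; a check of eight reactions of amide, aldehyde, trifluoromethyl ketone and diester alkynes (b3lyp-d3bj with def2-svp, up to five starts each) found two to four, the two lowest about the same in height on six, close on two. The diene is a six-membered carbon ring: C1 and C5 are joined by a drawn double bond, as are C4 and C3, and two methylene groups close the ring from C3 back to C1. C1 carries a cyano group and no hydrogen, whereas C5, C4 and C3 each carry one hydrogen. The diene ends are C1 and C3. The alkyne is terminal: C2 carries a hydrogen, and C8 carries the carbonyl carbon of a dimethylamide group. The new bonds join the cyano-bearing diene end to the hydrogen-bearing alkyne carbon, and the other diene end to the amide-bearing alkyne carbon. At the saddle point the reacting atoms form a ring of six atoms. New in the product is a bicyclic frame: C1 and C3 are bridgeheads linked by three two-carbon bridges, namely the two methylene groups, C2-C8 and C5-C4. C1 bears the cyano group, C3 bears its hydrogen, and each is bonded to one carbon of every bridge; the dimethylamide group stands on C8, the bridge carbon bonded to C3. Gas phase, electronic energies, barriers from the separated molecules; the geometries come from B3LYP-D3(BJ)/def2-SVP. From M06-2X/def2-TZVP to ωB97M-V/def2-TZVP this step's barrier goes from 18.1 kcal/mol to 17.9 kcal/mol: by -0.2 kcal/mol. That move has a median of +0.2 kcal/mol in its class (377 steps computed alike) and runs from -0.3 kcal/mol to +0.7 kcal/mol in eight of ten: this step lies inside that span. At +0.2 kcal/mol the class's median move adds little, so the allowance matters most; take the barrier at M06-2X/def2-TZVP of a next step computed alike and add the median of its class; the barrier at ωB97M-V/def2-TZVP should lie within 0.5 kcal/mol of that: eight of ten or more of the steps counted came within the allowance. With no median added, this step's two barriers, 18.1 kcal/mol and 17.9 kcal/mol, are 0.2 kcal/mol apart; once the median is added the distance is 0.4 kcal/mol (the sum: 18.3 kcal/mol): within the allowance; here the barrier at M06-2X/def2-TZVP taken as it is lies nearer than the sum. None of the 377 steps counted is this step.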